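What changes in `C#[C:2][CH2:3][C@:7]1(C)C[NH:4]1>>C#[C:2][NH:4]C[C:7](C)=[CH2:3]`, how high is the barrier of this step, and what margin goes with a further step of the same bond pattern? The bonds change in a ring of four reacting atoms at the saddle point: C2, C3, C7 and N4. A carbon-nitrogen bond forms, a carbon-carbon bond breaks, a carbon-nitrogen bond breaks and a carbon-carbon single bond becomes a double bond: this step and the other members of its class, steps that start from one molecule, taken from two public data sets and computed anew, share this pattern of bonds. The sorting looks at the changing bonds and at which of them share an atom, at nothing beyond in the molecule; the members hold up to 10 non-hydrogen atoms. The reactant holds a three-membered ring of N4, C7 and one methylene carbon, and N4 carries one hydrogen. C7 is a stereocentre as drawn and bears no hydrogen: beyond its two ring bonds, it holds a methyl group and C3. C3 is a methylene carbon that links C7 to C2, the inner carbon of a terminal alkyne. Two bonds break: C7-N4, which opens the three-membered ring, and C3-C2, which parts the alkyne from C3. One bond forms: C2-N4, between the inner alkyne carbon and the nitrogen. C7-C3 rises to a double bond. The product is an open chain in which N4 bears the ethynyl group, its hydrogen and the former ring methylene carbon, and C7, no longer a stereocentre, carries a methylene end in C3. Both barriers count from the minimum at the reactant end of the path, at B3LYP-D3(BJ)/def2-SVP, with geometries and harmonic frequencies of that level, as an ideal gas at 298.15 K and 1 atm; in this class one molecule passes through the saddle point. A free energy of activation holds more than the electronic barrier: the changes in zero-point energy and thermal enthalpy, and the entropy change times minus the temperature. A correction of -1.3 kcal/mol leads from this step's barrier of 63.7 kcal/mol in electronic energy to 62.4 kcal/mol in free energy. 387 steps counted for the class: a median correction of -1.9 kcal/mol, four in five between -3.4 kcal/mol and -0.8 kcal/mol; this step's correction lies inside that range. With only the electronic barrier of a further step in hand: take off 1.9 kcal/mol, keep 1.5 kcal/mol as margin; at least four of five counted steps lay inside. For this step the median correction gives 61.8 kcal/mol, the computed barrier 62.4 kcal/mol: a gap of 0.6 kcal/mol, inside the margin.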